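Which four atoms form the ring in which the bonds change when `C[CH:5](C)O.[H]/N=[CH:2]\[NH2:7]>>[H]/N=[CH:2]\[C:5](C)(C)O.[NH3:7]` runs, what does each of them bear, and what barrier does the step carry? The steps classed with this one are steps that start from two molecules, taken from a public data set and computed anew; they share one pattern of bonds with it: a carbon-carbon bond forms, a hydrogen-nitrogen bond forms, a carbon-hydrogen bond breaks and a carbon-nitrogen bond breaks. The class takes in which changing bonds share an atom and leaves out all else in a structure; in size the members go up to 10 non-hydrogen atoms. The ring at the saddle point runs C5, H5, N7, C2 and back to C5, and each of its four sides is a bond that changes. Isopropanol supplies C5 and H5: C5 is its central carbon, and it bears two methyl groups, a hydroxyl group and the hydrogen H5. Formamidine supplies C2 and N7: C2 bears one hydrogen of its own, a double bond to an imine nitrogen that carries a hydrogen, and the amino nitrogen N7, which carries two hydrogens. On the alcohol, C5-H5 breaks, and H5 goes to N7, where H5-N7 forms. On the amidine, N7-C2 breaks, and C2 is joined to C5 as C5-C2 forms. The new carbon-carbon bond links the carbons of the two partners into one chain: C5 now bears C2 where it bore H5, and C2 bears C5 where it bore N7. N7, with the former H5 as its third hydrogen, is now the nitrogen of ammonia. Measured from the separated molecules, the two barriers share one level, B3LYP-D3(BJ)/def2-SVP in the gas phase, which also gave geometries and harmonic frequencies; in this class two molecules meet at the saddle point. The energy that vibrations keep at absolute zero, the zero-point energy, differs between starting point and saddle point: that difference is added to the electronic barrier. This step has an electronic barrier of 76.7 kcal/mol; with zero-point energy it stands at 75.0 kcal/mol: a correction of -1.7 kcal/mol. In the 130 steps counted for this class the median correction is -1.6 kcal/mol, four in five from -2.6 kcal/mol to -0.4 kcal/mol; this step's correction lies inside that range. An estimate for a further step of the class: its electronic barrier with 1.6 kcal/mol taken off, give or take 1.2 kcal/mol; at least four counted steps in five bear that out. Tried on this step: 76.7 kcal/mol with 1.6 kcal/mol taken off comes to 75.1 kcal/mol; the calculation gives 75.0 kcal/mol: 0.1 kcal/mol off, inside the margin.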